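`FC(F)(F)[C:5]([CH2:9][CH2:1][C:8](F)=[CH2:7])=[CH2:6]`

All right, let us start with what the drawing gives us. A fluorine sits on C8 and a trifluoromethyl group sits on C5. C8 carries a double bond to the methylene end C7, and C5 carries a double bond to the methylene end C6. C9 and C1 form the link between these two halves. Here is the step as drawn: `FC(F)(F)[C:5]([CH2:9][CH2:1][C:8](F)=[CH2:7])=[CH2:6]>>FC(F)(F)[C:5](=[CH2:9])[CH2:6][CH2:7][C:8](F)=[CH2:1]`

The step drawn here, read from left to right, is a Cope rearrangement. The molecules on the two sides of this step are the same, though atoms have changed places: the step is degenerate.

Reading the two sides against each other, we see that C7-C6 forms and C1-C9 breaks. C8-C1 and C9-C5 each rise to a double bond, and C7-C8 and C5-C6 each drop to a single bond. The ring of six reacting atoms at the transition state is a boat.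

Now let us put down what one would expect from these structures. The forecaster argued that C5 and C8 would repel each other in a boat, so it should cost more than a chair. The forecaster reasoned that the groups on C5 and C8 would take no direct part in the bonds that change. It thought that fluorine should help radical character at C8 modestly, and that the trifluoromethyl group should hurt such character at C5 slightly. The forecaster concluded that these two effects would roughly cancel. The barrier should then stay close to that of an unsubstituted boat. The forecaster argued that a degenerate step with balanced groups should have a symmetric path. The two bonds should then change together. The transition state should sit at the midpoint. The forecaster pictured a single stage with no intermediate.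

Now we walk along the path. Here the level is B3LYP-D3(BJ)/def2-SVP in the gas phase, energies are told in electronic energy and a barrier is measured from the minimum at the reactant end of the path, save where something else is named. The bond orders are of Wiberg's kind, in the IAO basis.

We look at C7-C6 and C1-C9 at a point on the climb. 5% of the way along the stretch of the path in which the bonds change, the electronic energy at B3LYP-D3(BJ)/def2-SVP in the gas phase lies 18.1 kcal/mol above the minimum at the reactant end of the path; C7-C6 measures 2.57 Å (bond order 0.05), C1-C9 measures 1.63 Å (0.91).

Where does the transition state lie? The transition state is reached at 50% of the stretch of the path in which the bonds change. The blind forecast that the transition state would be central holds: early or late is judged here by the bond orders: on average the two forming and breaking bonds have come 50% of their way at the transition state (early under 40%, late over 60%), which makes it central; the place on the way, in per cent of the stretch, is a second measure. On the timing of the two bonds, the blind forecast that the two bonds would change together along the path is left without a verdict here. The forecast that the path would run in one stage holds: the path runs in one stage.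

How high is the saddle point? The calculation gives a 42.9 kcal/mol barrier in electronic energy above the minimum at the reactant end of the path at ωB97M-V/def2-TZVP//B3LYP-D3(BJ)/def2-SVP in the gas phase. Beside it stands a 37.6 kcal/mol barrier in electronic energy above the minimum at the reactant end of the path at B3LYP-D3(BJ)/def2-SVP in the gas phase. The blind forecast of 39.0 kcal/mol for the barrier in electronic energy above the minimum at the reactant end of the path at B3LYP-D3(BJ)/def2-SVP in the gas phase was 1.4 kcal/mol too high, which counts as a hit.

Beyond the saddle point, we look again at C7-C6 and C1-C9. 76% of the way along the stretch of the path in which the bonds change, the electronic energy at B3LYP-D3(BJ)/def2-SVP in the gas phase lies 28.5 kcal/mol above the minimum at the reactant end of the path; C7-C6 measures 1.83 Å (bond order 0.79), C1-C9 measures 2.37 Å (0.15). The path goes on beyond the point at 76% of that stretch: the energy there is still 28.5 kcal/mol above the minimum at the product end of the path. Last comes a reaction energy of 0.0 kcal/mol in electronic energy between the minima at the two ends of the path at B3LYP-D3(BJ)/def2-SVP in the gas phase.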